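`[CH2:7]=[N+:9]=[N-:4].CC(=O)[C:6]1=[CH:10]C(=O)C=CC1=O`
`[CH2:7]=[N+:9]=[N-:4].CC(=O)C1=CC(=O)[CH:8]=[CH:3]C1=O`

I start with the drawing. One partner is diazomethane, `[CH2:7]=[N+:9]=[N-:4]`. C7 carries two hydrogens, N9 stands in the middle with the formal plus charge, and N4 is the end nitrogen with the formal minus charge. The other partner is `CC(=O)C1=CC(=O)C=CC1=O`, a six-membered ring with two ring carbonyls and two ring double bonds. C6 carries the acetyl group. C10 is its double-bond partner, with one hydrogen, and it is bonded to a ring carbonyl carbon. C8 and C3 form the other double bond, with one hydrogen each. C8 is bonded to the same carbonyl carbon as C10. C3 is bonded to the carbonyl carbon that also holds C6.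

So I count the ways in. There are two double bonds and two ways to lay the dipole on each. That makes four paths. Every path forms two bonds, one from C7 and one from N4, and closes a new ring of five atoms. Path 3 forms C7-C8 and N4-C3 and gives `CC(=O)C1=CC(=O)[C@@H:8]2[CH2:7][N:9]=[N:4][C@@H:3]2C1=O`. Path 2 forms C7-C10 and N4-C6 and gives `CC(=O)[C@:6]12[N:4]=[N:9][CH2:7][C@H:10]1C(=O)C=CC2=O`. Path 4 forms C7-C3 and N4-C8 and gives `CC(=O)C1=CC(=O)[C@@H:8]2[N:4]=[N:9][CH2:7][C@@H:3]2C1=O`. Path 1 forms C7-C6 and N4-C10 and gives `CC(=O)[C@@:6]12[CH2:7][N:9]=[N:4][C@@H:10]1C(=O)C=CC2=O`. On all four, C7-N9 drops to a single bond. The attacked ring bond drops to a single bond too.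

Next comes a blind forecast, made from these structures. The forecaster reasoned that the dipole would be nucleophilic at C7. It thought that the ring double bond next to the acetyl group would be the most activated one. The forecaster judged that C10 would be the most electrophilic carbon. The forecaster expected that path 2 would have the lowest barrier. The forecaster reasoned that path 1 would set the polarity the wrong way round. The forecaster expected that path 1 would have the highest barrier. The forecaster thought that the bond between C8 and C3 would be less activated, and that paths 3 and 4 would fall in between. The forecaster reasoned that the acetyl group would make C3 slightly more electrophilic than C8. The forecaster expected that path 4 would lie below path 3.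

Barriers are counted from the separated molecules; unless something else is named they are given in electronic energy, in the gas phase, at ωB97M-V/def2-TZVP//B3LYP-D3(BJ)/def2-SVP.

On the four barriers in the calculation, the blind forecast that the barriers would rise in the order path 2, path 4, path 3 and path 1 does not hold: in rising order of the barrier in electronic energy above the separated molecules at ωB97M-V/def2-TZVP//B3LYP-D3(BJ)/def2-SVP in the gas phase: path 2, 0.1 kcal/mol; path 1, 6.3 kcal/mol; path 3, 8.0 kcal/mol, and path 4, 8.6 kcal/mol, about the same.

Now I walk to each saddle point. By bond order is meant the Wiberg bond order in the IAO basis, by charge the IAO charge, at B3LYP-D3(BJ)/def2-SVP.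

I take path 3. On average the two forming bonds stand at 35% of their change in bond order at the transition state of path 3. The same structure carries a charge of -0.25 e on C7, a charge of -0.17 e on C8 and a charge of -0.22 e on C3.

I take path 2 next, with a carbonyl group s-cis to the reacting double bond at its transition state. On average the two forming bonds stand at 28% of their change in bond order at the transition state of path 2. The same structure carries a charge of -0.25 e on C7, a charge of -0.13 e on C10 and a charge of -0.15 e on C6. At the transition state of path 2, N4-C6 is less advanced than C7-C10.

Then path 4. On average the two forming bonds stand at 35% of their change in bond order at the transition state of path 4. The same structure carries a charge of -0.25 e on C7, a charge of -0.17 e on C3 and a charge of -0.22 e on C8.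

Then path 1, with a carbonyl group s-cis to the reacting double bond as well. On average the two forming bonds stand at 36% of their change in bond order at the transition state of path 1. The same structure carries a charge of -0.23 e on C7, a charge of -0.10 e on C6 and a charge of -0.19 e on C10.

Paths 2 and 1 attack the same ring bond, so I set them side by side. Path 2 is favoured over path 1, of the paths computed. The barrier in electronic energy above the separated molecules at ωB97M-V/def2-TZVP//B3LYP-D3(BJ)/def2-SVP in the gas phase of path 2 lies 6.2 kcal/mol below that of path 1. Across all four paths the calculation spans a range of 8.5 kcal/mol between the lowest and the highest value of the barrier in electronic energy above the separated molecules at ωB97M-V/def2-TZVP//B3LYP-D3(BJ)/def2-SVP in the gas phase in the series.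

What sets the saddle points apart? I ask how evenly the two new bonds grow. In rising order of the synchronicity at the transition state: path 2, 0.53; path 4, 0.80, and path 3, 0.81, about the same; path 1, 0.91. And where do they stand on the way to the products? The transition state is early in all four paths.

Now the products themselves. In rising order of the reaction energy in electronic energy between the separate, relaxed molecules of the two sides at ωB97M-V/def2-TZVP//B3LYP-D3(BJ)/def2-SVP in the gas phase: path 2, -34.8 kcal/mol; path 1, -33.0 kcal/mol, and path 3, -33.0 kcal/mol, and path 4, -32.1 kcal/mol, about the same.

One more look, now with the functional that built the geometries. Path 3 has a barrier of 4.9 kcal/mol in electronic energy above the separated molecules at B3LYP-D3(BJ)/def2-SVP in the gas phase on path 3. Path 2 comes to a barrier of -2.9 kcal/mol in electronic energy above the separated molecules at B3LYP-D3(BJ)/def2-SVP in the gas phase on path 2. Path 4 has a barrier of 5.3 kcal/mol in electronic energy above the separated molecules at B3LYP-D3(BJ)/def2-SVP in the gas phase on path 4. Path 1 has a barrier of 4.0 kcal/mol in electronic energy above the separated molecules at B3LYP-D3(BJ)/def2-SVP in the gas phase on path 1.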